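`C/[N:3]=[CH:4]/[O:1][c:5]1ccc(-c2ccc(Br)cc2)cn1`

Look at the reactant and read it atom by atom. N3 carries a methyl group and stands in a double bond to C4, and C4 has one hydrogen and a single bond to O1. O1 in turn sits on C5, a carbon of a pyridine ring, and C5 has the ring nitrogen as its neighbour. The ring also bears a bromophenyl group, which is joined to none of the reacting atoms.

Now write the step out: `C/[N:3]=[CH:4]/[O:1][c:5]1ccc(-c2ccc(Br)cc2)cn1>>C[N:3]([CH:4]=[O:1])[c:5]1ccc(-c2ccc(Br)cc2)cn1`. What has to change? C5-N3 forms and C5-O1 breaks, so the pyridine ring leaves oxygen for nitrogen. O1-C4 rises to a double bond and C4-N3 drops to a single bond. In the product, N3 holds three carbon neighbours: the methyl group, C5 and C4, and C4 with O1 makes a formyl group. The step drawn here, read from left to right, is a Chapman rearrangement.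

You have a saddle point between these two structures and a minimum on each side, all optimised at B3LYP-D3(BJ)/def2-SVP in gas phase. Every other level in this case is a single point on those structures. So what can you ask? How high is the barrier at the level of the geometry, what does each single point make of the same saddle point, and how far apart do the numbers lie?

What follows is electronic energy at B3LYP-D3(BJ)/def2-SVP in the gas phase, with each barrier counted from the reactant at its lowest located minimum, wherever nothing else is named. Start with the level of the geometry: the calculation assigns this step a barrier of 39.6 kcal/mol in electronic energy above the reactant at its lowest located minimum at B3LYP-D3(BJ)/def2-SVP in the gas phase. Now take the single points one by one. The opening one brings a barrier of 38.1 kcal/mol in electronic energy above the reactant at its lowest located minimum at PBE0-D3(BJ)/def2-SVP//B3LYP-D3(BJ)/def2-SVP in the gas phase. The second one brings a barrier of 40.1 kcal/mol in electronic energy above the reactant at its lowest located minimum at ωB97X-D/def2-SVP//B3LYP-D3(BJ)/def2-SVP in the gas phase. The third one carries a barrier of 42.2 kcal/mol in electronic energy above the reactant at its lowest located minimum at M06-2X/def2-TZVP//B3LYP-D3(BJ)/def2-SVP in the gas phase.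

Leave the saddle point for a moment. What about the two ends of the step, the reactant and the product with its formyl group? At the level of the geometry you get a reaction energy that comes to -24.0 kcal/mol in electronic energy between the reactant and the product, each at its lowest located minimum at B3LYP-D3(BJ)/def2-SVP in the gas phase. The opening single point has a reaction energy that comes to -25.3 kcal/mol in electronic energy between the reactant and the product, each at its lowest located minimum at PBE0-D3(BJ)/def2-SVP//B3LYP-D3(BJ)/def2-SVP in the gas phase. The second one has a reaction energy that comes to -25.2 kcal/mol in electronic energy between the reactant and the product, each at its lowest located minimum at ωB97X-D/def2-SVP//B3LYP-D3(BJ)/def2-SVP in the gas phase. The third one has a reaction energy that comes to -21.6 kcal/mol in electronic energy between the reactant and the product, each at its lowest located minimum at M06-2X/def2-TZVP//B3LYP-D3(BJ)/def2-SVP in the gas phase.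

Back to the barrier, then. How far does each single point stand from the level of the geometry? Keep the same order. To begin with, from B3LYP-D3(BJ)/def2-SVP to PBE0-D3(BJ)/def2-SVP//B3LYP-D3(BJ)/def2-SVP the barrier, counted from the reactant at its lowest located minimum, falls by 1.5 kcal/mol; both barriers are in electronic energy in the gas phase. Next, from B3LYP-D3(BJ)/def2-SVP to ωB97X-D/def2-SVP//B3LYP-D3(BJ)/def2-SVP the barrier, counted from the reactant at its lowest located minimum, moves by 0.5 kcal/mol: the two values count as about the same; both barriers are in electronic energy in the gas phase. And finally, from B3LYP-D3(BJ)/def2-SVP to M06-2X/def2-TZVP//B3LYP-D3(BJ)/def2-SVP the barrier, counted from the reactant at its lowest located minimum, rises by 2.6 kcal/mol; both barriers are in electronic energy in the gas phase.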